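Look at what sits on the reacting atoms in this reaction: `[CH3:5][OH:3].CC(C)C[N:9]=[C:8](C)C>>[CH2:5]=[O:3].CC(C)C[NH:9][CH:8](C)C`. The step drawn here, read from left to right, is an uncatalysed transfer of two hydrogens from an alcohol to an imine.

Start on the left with the alcohol, methanol. Its carbon, C5, carries three hydrogens and O3, and no carbon group at all. One of those three hydrogens is named H5. O3 carries the other named hydrogen, H3. What about the imine? Its carbon, C8, carries two methyl groups and is double-bonded to N9, and no hydrogen stands on C8. N9 carries an isobutyl group, a methylene joined to a carbon with two methyl groups, and no hydrogen stands on N9 either. Every atom on both sides is drawn neutral, and you count two molecules on the left and two on the right.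

Which atoms react? Six of them: C5, O3, H5 and H3 from methanol, C8 and N9 from the imine. Which bonds have to break? Two: H5-C5 and O3-H3, both in methanol. Which bonds have to form? Two again: H5-C8 and H3-N9, each joining an atom of methanol to an atom of the imine. Follow the hydrogens and you see the pairing: the one drawn on carbon ends on carbon, and the one drawn on oxygen ends on nitrogen. Between the heavy atoms, C5-O3 rises to a double bond and C8-N9 drops to a single bond. The methyl groups on C8 and the isobutyl group on N9 stay as drawn.

What is new on the right? Formaldehyde, with its carbon-oxygen double bond and two hydrogens left on C5, and a secondary amine, in which C8 now bears the former H5 and N9 now bears the former H3.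

Both barriers count from the separated molecules, at B3LYP-D3(BJ)/def2-SVP, with geometries and harmonic frequencies of that level, as ideal gases at 298.15 K and 1 atm each; in this class two molecules meet at the saddle point. Added here are the changes in zero-point energy and thermal enthalpy and the entropy term, which is minus the temperature times the change in entropy. This reaction's barrier: 17.9 kcal/mol in electronic energy, 29.9 kcal/mol in free energy; the correction is +12.0 kcal/mol. By itself the entropy term is +13.7 kcal/mol: two molecules that moved freely are one unit at the saddle point, and that motion is now vibration. 76 reactions counted for the class: a median correction of +10.6 kcal/mol, four in five between +10.0 kcal/mol and +12.3 kcal/mol; here it lies inside that range. Among these reactions a correction of +10.6 kcal/mol brought the electronic barrier to the one in free energy, within a margin of 1.7 kcal/mol, in at least four cases in five. 17.9 kcal/mol plus 10.6 kcal/mol makes 28.5 kcal/mol; computed: 29.9 kcal/mol; the gap, 1.4 kcal/mol, lies inside the margin. On the same geometries the more reliable ωB97M-V/def2-TZVP gives this step an electronic barrier of 28.6 kcal/mol.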